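`O=[c:8]1[o:7][c:4](-c2cccc(C3CC3)c2)[n:3][s:9]1`

Start with what a chemist sees on the page. Both starting materials carry the same five-membered ring, built from C4, N3, S9, C8 and O7, with a carbonyl oxygen on C8 and an aryl ring on C4. Neither of the two groups that differ sits on a reacting atom or next to one. Each hangs on the benzene ring, meta to the bond that joins that ring to C4, and both stand the same number of bonds from C4. The cyclopropyl member is `O=[c:8]1[o:7][c:4](-c2cccc(C3CC3)c2)[n:3][s:9]1` and the acetyl member is `CC(=O)c1cccc(-c2nsc(=O)o2)c1`.

The step can be read off the drawings too. C4-O7 breaks and S9-C8 breaks, and C8 departs with O7 and its carbonyl oxygen as carbon dioxide. What stays on the aryl ring is a chain of C4, N3 and S9, drawn with a positive charge on N3 and a negative charge on S9. Written out for the cyclopropyl member, the step is `O=[c:8]1[o:7][c:4](-c2cccc(C3CC3)c2)[n:3][s:9]1>>O=[C:8]=[O:7].c1cc(C2CC2)cc([C:4]#[N+:3][S-:9])c1`.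

The forecaster pictured partial positive character building on C4 at the transition state. It reasoned that a meta group would have no direct conjugation with C4 and would act only through inductive and field effects. The forecaster expected the acetyl group to make the ring less able to support that charge. Cyclopropyl was thought to do the opposite. The forecaster concluded that the meta position and the partial charge would leave the two barriers about the same.

The level is ωB97M-V/def2-TZVP//B3LYP-D3(BJ)/def2-SVP in the gas phase and the energies are given in electronic energy, unless something else is named; a barrier is counted from the reactant at its lowest located minimum. The blind forecast that the two barriers would come out about the same does not hold: the barrier in electronic energy above the reactant at its lowest located minimum at ωB97M-V/def2-TZVP//B3LYP-D3(BJ)/def2-SVP in the gas phase for the acetyl member, 42.3 kcal/mol, is higher than that for the cyclopropyl member, 40.7 kcal/mol. Set side by side, the barrier in electronic energy above the reactant at its lowest located minimum at ωB97M-V/def2-TZVP//B3LYP-D3(BJ)/def2-SVP in the gas phase of the cyclopropyl member lies 1.6 kcal/mol below that of the acetyl member. For the size of that gap, the blind forecast of 0.4 kcal/mol for the gap between the two barriers in electronic energy above the reactant at its lowest located minimum at ωB97M-V/def2-TZVP//B3LYP-D3(BJ)/def2-SVP in the gas phase came out 1.2 kcal/mol too small.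

Next come the transition states, and the bond to ask about is C4-O7, on the carbon that bears the aryl ring. Its partner S9-C8 lies across the ring from C4. Bond orders are Wiberg bond orders in the IAO basis, at B3LYP-D3(BJ)/def2-SVP. At the transition state of the cyclopropyl member, C4-O7 is further along than S9-C8. At the transition state of the acetyl member, C4-O7 is further along than S9-C8. The two members are about the same in the mean share of their change in bond order that the two breaking bonds have made, the share of its change in bond order that C4-O7 has made, the share of its change in bond order that S9-C8 has made and the synchronicity, all at the transition state. Along the reaction path, the transition state is late in both members.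

The step ends with carbon dioxide and the aryl fragment apart. At that end, the reaction energy in electronic energy between the separate, relaxed molecules of the two sides at ωB97M-V/def2-TZVP//B3LYP-D3(BJ)/def2-SVP in the gas phase for the acetyl member, 22.5 kcal/mol, and that for the cyclopropyl member, 21.8 kcal/mol, are about the same. The method that optimised the structures offers one check on the pair: the barrier in electronic energy above the reactant at its lowest located minimum at B3LYP-D3(BJ)/def2-SVP in the gas phase for the cyclopropyl member, 33.3 kcal/mol, is lower than that for the acetyl member, 34.7 kcal/mol.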